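Look at what sits on the reacting atoms in `CC[C:1](C)=[N+:9]=[N-:2].CCOC[C:3]#[CH:5]>>CCOC[C:3]1=[CH:5][C@@:1](C)(CC)[N:9]=[N:2]1`. On the left, the diazo carbon C1 carries a methyl group and an ethyl group, and it is joined to N9, which carries the end nitrogen N2. On the right, the alkyne has C5 as its terminal carbon, with a hydrogen on it, and C3 as its internal carbon, which carries the ethoxymethyl group.

What must change? Two bonds form, C1-C5 and N2-C3, and a ring of five atoms closes. C1-N9 drops to a single bond, and C3-C5 drops from a triple to a double bond. In the product, C1 is a ring carbon that keeps its methyl and ethyl groups. The step drawn here, read from left to right, is a 1,3-dipolar cycloaddition of a diazo compound to an alkyne.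

How high should the climb be? The forecaster reasoned that the two alkyl groups on C1 would raise the energy of the filled orbital on the dipole. It expected the ethoxymethyl group to offer little electronic help. The forecaster judged that the alkyl groups should speed the addition a little.

And how much energy should the step release? The forecaster expected a strongly exothermic step, because two pi bonds would be traded for two new sigma bonds. It thought the product ring with its quaternary carbon would give back part of that gain.

Now you need a convention: the level is ωB97M-V/def2-TZVP//B3LYP-D3(BJ)/def2-SVP in the gas phase, the energies are given in electronic energy and a barrier is counted from the separated molecules, unless something else is named. What does the climb cost? The calculation gives a 10.5 kcal/mol barrier above the separated molecules, in electronic energy at ωB97M-V/def2-TZVP//B3LYP-D3(BJ)/def2-SVP in the gas phase. The blind forecast of 17.0 kcal/mol for the barrier in electronic energy above the separated molecules at ωB97M-V/def2-TZVP//B3LYP-D3(BJ)/def2-SVP in the gas phase was 6.5 kcal/mol too high.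

That is one kind of energy, so take the others in turn. Next on the ladder comes an 11.5 kcal/mol barrier above the separated molecules, in electronic energy with zero-point energy at ωB97M-V/def2-TZVP//B3LYP-D3(BJ)/def2-SVP in the gas phase. The enthalpy of activation is the heat content of the saddle point minus that of the separated molecules, with zero-point and thermal energy included. For this kind you have a 10.9 kcal/mol barrier above the separated molecules, in enthalpy at ωB97M-V/def2-TZVP//B3LYP-D3(BJ)/def2-SVP in the gas phase.

Free energy is the next kind, and here you meet a 24.3 kcal/mol barrier above the separated molecules, in free energy (harmonic, 1 atm) at ωB97M-V/def2-TZVP//B3LYP-D3(BJ)/def2-SVP in the gas phase. How far has the number moved? Going from electronic energy to free energy (harmonic, 1 atm) at B3LYP-D3(BJ)/def2-SVP in the gas phase raises the barrier, counted from the separated molecules, by 13.8 kcal/mol. Change the treatment of the low modes and the value becomes a 25.1 kcal/mol barrier above the separated molecules, in free energy (low modes after Grimme, 1 atm) at ωB97M-V/def2-TZVP//B3LYP-D3(BJ)/def2-SVP in the gas phase. Change the standard state as well, and you arrive at a 23.2 kcal/mol barrier above the separated molecules, in free energy (low modes after Grimme, 1 M) at ωB97M-V/def2-TZVP//B3LYP-D3(BJ)/def2-SVP in the gas phase. Go back to the harmonic treatment at that standard state, and you have a 22.4 kcal/mol barrier above the separated molecules, in free energy (harmonic, 1 M) at ωB97M-V/def2-TZVP//B3LYP-D3(BJ)/def2-SVP in the gas phase.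

Where does the step lead? The path ends with a reaction energy of -52.2 kcal/mol between the minima at the two ends of the path, in electronic energy at B3LYP-D3(BJ)/def2-SVP in the gas phase. The step has a reaction energy of -57.0 kcal/mol between the minima at the two ends of the path, in electronic energy at ωB97M-V/def2-TZVP//B3LYP-D3(BJ)/def2-SVP in the gas phase. The molecules show a reaction energy of -60.9 kcal/mol between the separate, relaxed molecules of the two sides, in electronic energy at ωB97M-V/def2-TZVP//B3LYP-D3(BJ)/def2-SVP in the gas phase. The blind forecast of -45.0 kcal/mol for the reaction energy in electronic energy between the separate, relaxed molecules of the two sides at ωB97M-V/def2-TZVP//B3LYP-D3(BJ)/def2-SVP in the gas phase was 15.9 kcal/mol too high.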